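The structures as drawn are `c1(nc(c[c:3]c1N(C(=O)c1ccc(CNS(=O)(=O)c2ccc(N3CCN(C)CC3)cc2)cc1)C[CH:4]=[CH2:5])C)C>>c1cc(S(=O)(=O)NCc2ccc(cc2)C(=O)N2c3c(C)nc(c[c:3]3[CH2:5][CH:4]C2)C)ccc1N1CCN(CC1)C`. C3 is a carbon of the pyridine ring, and in the reactant it carries no hydrogen: the open valence sits there. One ring neighbour of C3 bears the amide nitrogen and the other bears a hydrogen; the two methyl groups of the ring sit on neither of these neighbours. The amide nitrogen holds two substituents besides the ring. One is a benzoyl group, whose para position carries a methylene linked to a sulfonamide and then to an aryl methylpiperazine. The other is the allyl group, which supplies C4, its inner alkene carbon, and C5, its terminal methylene. In the product C5 is bonded to C3, and C4 bears the open valence. C5-C3 forms, and C5-C4 becomes a single bond. This is a six-membered ring closure by an aryl radical on an allyl group.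

How long is the forming bond at the transition state, and how far has the alkene bond stretched there? The transition state has C5-C3 measuring 2.30 Å at the saddle point and C5-C4 at 1.35 Å at the saddle. Beside these stand C5-C4 at 1.32 Å in the path's first minimum, C5-C4 at 1.49 Å at the path's end and C5-C3 at 1.51 Å at the path's end.

How high does the transition state stand? For the energies, the zero is the path's first minimum, with gas-phase electronic energy. Structures and energies were produced by a neural network potential, OrbMol v2. For this step the computation gives a barrier that comes to 6.3 kcal/mol. And how does the product compare with the reactant? Here the computed step has a -39.2 kcal/mol reaction energy from one end of the path to the other. The path was traced from a single starting conformer. The potential was trained to match ωB97M-V/def2-TZVPD.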